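`CC(=O)O[C@:9]1(C)[CH2:5][CH:7]=[N:8]1>>CC(=O)O/[C:9](C)=[N:8]/[CH:7]=[CH2:5]`

`COC(=O)c1ccc([C@@:9]2(C)[CH2:5][CH:7]=[N:8]2)cc1>>COC(=O)c1ccc(/[C:9](C)=[N:8]/[CH:7]=[CH2:5])cc1`

Each of the two reactions drawn here, read from left to right, is a four-electron ring opening of a 1-azetine.

The single change between the two structures is the group on C9: an acetoxy group in the acetoxy member, a 4-(methoxycarbonyl)phenyl group in the 4-(methoxycarbonyl)phenyl member. Each reactant holds a four-membered ring of three carbons and one nitrogen. Around that ring the atoms run C9, C5, C7, N8 and back to C9. C7 and N8 share the double bond, C5 is a methylene carbon, and C7 carries one hydrogen. C9 carries no hydrogen; besides the varied group it bears a methyl group, present in both members. In both reactions the C5-C9 bond breaks and no new bond forms. As drawn, C5-C7 rises to a double bond, N8-C9 rises to a double bond, and C7-N8 drops to a single bond. The varied group therefore stands directly on an atom that loses a bond. In the acetoxy member, an oxygen links the acetyl part to C9. In the 4-(methoxycarbonyl)phenyl member, a benzene ring is bonded to C9 through one of its carbons, and the ester group stands on the ring carbon opposite that one. Each product is an open chain: a vinyl group made of C5 and C7 sits on N8, and N8 is double-bonded to C9, which keeps its methyl group and the varied group.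

The barriers are given in electronic energy, in the gas phase; the geometries come from B3LYP-D3(BJ)/def2-SVP for both levels; for either member a barrier is the height above the reactant at its lowest located minimum; gaps of 1.0 kcal/mol or less are left uncalled.

At B3LYP/def2-SVP the barrier is 28.8 kcal/mol for the acetoxy member and 31.1 kcal/mol for the 4-(methoxycarbonyl)phenyl member: the acetoxy member has the lower barrier, by 2.3 kcal/mol.

For the acetoxy member the barrier at B3LYP-D3(BJ)/def2-SVP is 28.8 kcal/mol, for the 4-(methoxycarbonyl)phenyl member it is 31.0 kcal/mol; between the two lies a gap of 2.2 kcal/mol, the acetoxy member being the lower.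

The acetoxy member's barrier moves by 0.0 kcal/mol from B3LYP/def2-SVP to B3LYP-D3(BJ)/def2-SVP, the 4-(methoxycarbonyl)phenyl member's by -0.1 kcal/mol; with its sign, as the 4-(methoxycarbonyl)phenyl member's barrier less the acetoxy member's, the gap reads +2.3 kcal/mol and then +2.2 kcal/mol: a move of 0.1 kcal/mol.

For the 399 pairs counted in this class, which 336 reactions make up, 0.3 kcal/mol is the median size of a barrier's move and 0.2 kcal/mol that of a gap's; eight of ten gaps move by 0.8 kcal/mol or less; counted over the 266 pairs whose gap is called at B3LYP/def2-SVP: the same order at B3LYP-D3(BJ)/def2-SVP in 254, the other order in none, too close to call in 12; this pair is one of those counted.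

For a further pair of this class, the gap at B3LYP-D3(BJ)/def2-SVP is usually found within 0.8 kcal/mol of the gap at B3LYP/def2-SVP; a barrier by itself moves by 0.3 kcal/mol in the median, more than a gap (0.2 kcal/mol) but less than twice as far; what is counted is what the change of level does to a pair's gap, not the error of either level.

This pair's gap moves by 0.1 kcal/mol, within the allowance of 0.8 kcal/mol; and the order stands: the lower barrier is the acetoxy member's at B3LYP/def2-SVP and at B3LYP-D3(BJ)/def2-SVP.

How often such an estimate holds was counted on some computed cases of the class; for further cases it may hold less often.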